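`C[C:9](N)([CH:2]=O)[CH3:8]`

On C9 of the reactant sit an amino group, a methyl group, the aldehyde carbon C2 and a second methyl carbon, C8, and the reaction as drawn is `C[C:9](N)([CH:2]=O)[CH3:8]>>C[C:9](N)=[CH2:8].O=[CH2:2]`.

The bonds that change in this step: a carbon-hydrogen bond forms, a carbon-carbon bond breaks, a carbon-hydrogen bond breaks and a carbon-carbon single bond becomes a double bond; the members of its class, steps that start from one molecule, drawn from two public data sets and recomputed here, share this pattern. For the class it counts which bonds change and which of them share an atom, nothing else in the molecule; no member has more than 10 non-hydrogen atoms.

The reactant is an amino aldehyde: C2 bears one hydrogen and a double-bonded oxygen, and C9 carries no hydrogen at all. C8 bears three hydrogens, and H8 is one of them. That hydrogen changes its carbon: the C8-H8 bond breaks and the C2-H8 bond forms. The C9-C2 bond breaks in the same step, and the one molecule becomes two. At the saddle point the reacting atoms C2, C9, C8 and H8 form a ring of four atoms. The aldehyde carbon C2 ends up in formaldehyde, `C=O`, and bears the former H8 where C9 stood. The other product is `[CH2:8]=[C:9](C)N`. Its C9-C8 bond rises to a double bond, C8 is now a methylene end with two hydrogens, and C9 bears the amino group and the methyl group beside that double bond.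

In this class one molecule passes through the saddle point; level, geometries and harmonic frequencies: B3LYP-D3(BJ)/def2-SVP, gas phase; both barriers count from the minimum at the reactant end of the path. No vibration is ever at rest; what all of them keep at absolute zero is the zero-point energy, and its change enters the barrier. With zero-point energy the barrier of this step reads 72.9 kcal/mol, in electronic energy 75.8 kcal/mol: they differ by the correction, -2.9 kcal/mol. Over 270 counted steps of the class: a median correction of -3.7 kcal/mol, -5.7 kcal/mol to -2.9 kcal/mol for four in five; this step's correction lies at the upper end of that range. A margin of 2.0 kcal/mol around the electronic barrier less 3.7 kcal/mol took in at least four in five of these steps: keep it for a further step. Checked on this step itself: 72.1 kcal/mol from the rule, 72.9 kcal/mol from the calculation, a distance of 0.8 kcal/mol, inside the margin.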